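`[CH2:4]=[CH:2][CH:5]=[CH2:3].Brc1ccc(C[CH:9]=[O:6])cc1`

One thing changes between these two reactions: a hydrogen on C3 of the diene becomes a fluorine. The hydrogen member is drawn as `[CH2:4]=[CH:2][CH:5]=[CH2:3].Brc1ccc(C[CH:9]=[O:6])cc1>>Brc1ccc(C[C@@H:9]2[CH2:4][CH:2]=[CH:5][CH2:3][O:6]2)cc1`. The fluoro member keeps the same aldehyde, `[O:6]=[CH:9]Cc1ccc(Br)cc1`, and takes `F/[CH:3]=[CH:5]/[CH:2]=[CH2:4]` as its diene. What must happen can be read from the drawings. C4-C9 forms, C3-O6 forms, and the product ring has six atoms. C9-O6 drops to a single bond, as do C4-C2 and C5-C3, while C2-C5 rises to a double bond. The fluorine sits directly on an atom that gains a bond.

What has to be known next? How high is the barrier in each member? What do the new bonds look like at each transition state? Where does each reaction end? Any claim about energies needs its terms stated: here the level is ωB97M-V/def2-TZVP//B3LYP-D3(BJ)/def2-SVP in the gas phase, energies are told in electronic energy and a barrier is measured from the separated molecules, save where something else is named. In the calculation, going from the hydrogen member to the fluoro member lowers the barrier in electronic energy above the separated molecules at ωB97M-V/def2-TZVP//B3LYP-D3(BJ)/def2-SVP in the gas phase by 4.0 kcal/mol, from 23.8 kcal/mol to 19.8 kcal/mol.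

Does that figure tell us what happens at the reacting atoms? In each member the reacting atoms form a ring of six atoms at the transition state, and the shape is endo. The bond to question is C3-O6, which forms at the carbon that carries the change, and then C4-C9 at the other end of the diene. How long is each, and how far has each come? Those words need a definition: the bond orders are of Wiberg's kind, in the IAO basis, at B3LYP-D3(BJ)/def2-SVP. Side by side, the two members are about the same in the C4-C9 distance, the C3-O6 distance and the mean share of their change in bond order that the two forming bonds have made, all at the transition state.

How evenly do the two new bonds change in each member? The synchronicity at the transition state of the hydrogen member, 0.83, is larger than that at the transition state of the fluoro member, 0.74. And which of them is further along in the fluoro member? At the transition state of the fluoro member, C4-C9 is further along than C3-O6.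

Then the end of the step. The fluoro product has C3 in the ring, bonded to O6 and still carrying the fluorine. The reaction energy in electronic energy between the separate, relaxed molecules of the two sides at ωB97M-V/def2-TZVP//B3LYP-D3(BJ)/def2-SVP in the gas phase for the fluoro member, -35.9 kcal/mol, is lower than that for the hydrogen member, -28.8 kcal/mol.

One check remains: does the comparison of barriers depend on the method chosen? The barrier in electronic energy above the separated molecules at B3LYP-D3(BJ)/def2-SVP in the gas phase for the hydrogen member, 17.4 kcal/mol, is higher than that for the fluoro member, 13.6 kcal/mol.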